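Begin with the bonds to be made and broken, read off `[CH2:8]=[CH:4]CN(c1cnn([c:1]1)C)C(Cn1c2c(cc1)cccc2)=O>>c1cccc2c1ccn2CC(N1C[CH:4][CH2:8][c:1]2n(C)ncc21)=O`. One new bond forms, C8-C1, and C8-C4 becomes a single bond. As drawn, no bond breaks outright.

What sits on the reacting atoms? The reactant carries a five-membered ring with two nitrogens. C1 is its radical carbon, bonded to the methylated nitrogen and to the ring carbon that bears the amide nitrogen. C8 is the methylene carbon of the allyl group. Its neighbour C4 is joined to the methylene group on that same amide nitrogen.

What does the product look like? A new ring of six atoms appears, fused to the five-membered ring and holding the amide nitrogen. The radical carbon of the product is C4.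

As drawn, the step is a closure of a six-membered ring by an aryl radical on an allyl group.

What do the two bonds look like at the transition state? The computation yields C8-C1 of length 2.37 Å at the saddle and C8-C4 measuring 1.35 Å at the transition state.

How do these lengths compare with the two sides of the step? Set beside them stand C8-C4 measuring 1.32 Å at the start of the path and C8-C4 measuring 1.50 Å at the path's product end, along with C8-C1 measuring 1.49 Å in the path's last minimum.

Both energies and geometries were taken from OrbMol v2 (a neural network potential). The scale is gas-phase free energy (298 K, 1 atm, low modes after Grimme), from the reactant-side minimum.

How high is the climb? The ring closure has a 3.2 kcal/mol barrier. The path was followed from a single starting conformer.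

And where does the step finish in energy? The product side comes with a reaction energy that comes to -42.9 kcal/mol between the minima at either end. The potential was fitted to ωB97M-V/def2-TZVPD.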